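For the step `C/C(OC(C)C)=[C:8]1/[CH2:6][C:3](=O)[O:7]1>>CC(OC(C)C)=[C:8]=[O:7].O=[C:3]=[CH2:6]`, what barrier do two kinds of calculation on one set of geometries give, where does this step stand among its class, and what is to be allowed for on a next step of that class?

Two bonds have to be broken, C6-C8 and C3-O7, and two others, C6-C3 and O7-C8, have to gain double-bond character. As drawn, from left to right, this step is a [2+2] cycloreversion of a 4-alkylidene beta-lactone to two ketenes.

The reactant `C/C(OC(C)C)=[C:8]1/[CH2:6][C:3](=O)[O:7]1` holds a four-membered ring of C8, C6, C3 and O7. Going round it, C8 is bonded to C6, C6 to C3, C3 to O7, and O7 back to C8. C3 is the lactone carbonyl carbon: beyond its two ring bonds it bears a carbonyl oxygen, which carries no label. O7 is the ring oxygen, with a single bond to each of its two carbon neighbours. C6 is a methylene carbon and bears two hydrogens and nothing else. C8 bears an exocyclic double bond to an unlabelled carbon, and that carbon carries a methyl group and an isopropoxy group. All the substituents of the ring therefore stand on C3 and C8, and no hydrogen changes its carbon in this step.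

C6-C8 and C3-O7 are opposite edges of the ring, and with both broken the ring is gone. C6-C3 rises to a double bond, which gives the ketene `[CH2:6]=[C:3]=O`, with C6 still a methylene end and C3 still bearing its carbonyl oxygen. O7-C8 rises to a double bond, which gives the ketene `CC(=[C:8]=[O:7])OC(C)C`, with C8 now doubly bonded to O7 and to the carbon that carries the methyl and isopropoxy groups.

Counted from the reactant at its lowest located minimum: electronic energies, gas phase, geometries from B3LYP-D3(BJ)/def2-SVP throughout. From B3LYP-D3(BJ)/def2-SVP to B3LYP-D3(BJ)/def2-TZVP this step's barrier goes from 48.0 kcal/mol to 44.5 kcal/mol: by -3.5 kcal/mol. Over 42 steps of the class, computed alike, that change has a median of -4.1 kcal/mol; its middle eight tenths run from -4.5 kcal/mol to -3.4 kcal/mol: this step lies inside that span. In eight of ten or more of these steps the class's median, added to the barrier at B3LYP-D3(BJ)/def2-SVP, gave the barrier at B3LYP-D3(BJ)/def2-TZVP to within 0.7 kcal/mol: on a next step of the class computed alike allow for that much. On this step itself 48.0 kcal/mol with the median added gives 43.9 kcal/mol, 0.6 kcal/mol from the 44.5 kcal/mol at B3LYP-D3(BJ)/def2-TZVP: within that allowance; with nothing added the two barriers lie 3.5 kcal/mol apart; this step is one of the 42 steps counted. On the same geometries the more reliable ωB97M-V/def2-TZVP gives this step a barrier of 51.9 kcal/mol.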